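What can be read off the drawing before any number is asked for? The reactant is `[H]/N=C(/C(N)=N/N)N(C)N`, with labels `[H]/N=[C:2](/[C:9](N)=[N:3]/N)[N:6](C)N`. C2 carries an imine nitrogen with its hydrogen, the neighbouring carbon C9, and N6. N6 bears a methyl group and an amino group. C9 carries an amino group of its own and is doubly bonded to N3, which in turn bears an amino group. The product is `C[N:6](N)[N:3](N)[C:9](N)=[C:2]=N`. Two bonds change as drawn: N6-N3 forms and N6-C2 breaks. N6, C2, C9 and N3 make up a ring of four atoms at the transition state, so N6 moves from one end of the three-atom chain to the other.

What would one expect from these structures alone? The forecaster reasoned that both ends of the new bond are nitrogens with lone pairs, and it reasoned that such a bond should form reluctantly. The forecaster thought that the imine nitrogen on C2 and the amino group on C9 could support C2 once its bond to N6 stretches. The breaking of N6-C2 was therefore expected to come before the closing of N6-N3. The forecaster pictured a breaking phase and then a forming phase, so the path should run in two stages through one saddle. The forecaster judged the product to be the costlier arrangement, so the transition state should lie late. A four-centre shift with these features should have a high barrier, and the forecaster guessed a value for it.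

Before any of this can be tested, the conventions have to be known. For the energies, what follows is electronic energy at B3LYP-D3(BJ)/def2-SVP in the gas phase wherever nothing else is named, with each barrier counted from the minimum at the reactant end of the path. For the bonds, bond orders are Wiberg bond orders in the IAO basis and charges are IAO charges.

The first thing to look at is the pair of distances from N6 to its two partners in the middle of the stretch. The calculation gives this much: at 49% of the stretch of the path in which the bonds change the electronic energy at B3LYP-D3(BJ)/def2-SVP in the gas phase is 77.7 kcal/mol above the minimum at the reactant end of the path, with N6-N3 at 1.86 Å (bond order 0.50), N6-C2 at 1.52 Å (0.82).

Where does the saddle lie from there? According to the calculation, the transition state comes at 61% of the stretch of the path in which the bonds change. Its height comes out as a 78.2 kcal/mol barrier in electronic energy above the minimum at the reactant end of the path at B3LYP-D3(BJ)/def2-SVP in the gas phase. Does a second method move it? On the same geometry the calculation gives a 79.4 kcal/mol barrier in electronic energy above the minimum at the reactant end of the path at ωB97M-V/def2-TZVP//B3LYP-D3(BJ)/def2-SVP in the gas phase.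

Beyond the saddle the same two distances are the thing to watch. The calculation finds that at 75% of the stretch of the path in which the bonds change the electronic energy at B3LYP-D3(BJ)/def2-SVP in the gas phase is 74.5 kcal/mol above the minimum at the reactant end of the path, with N6-N3 at 1.59 Å (bond order 0.79), N6-C2 at 1.81 Å (0.41).

Now the four questions can be closed. On the height: the blind forecast of 48.0 kcal/mol for the barrier in electronic energy above the minimum at the reactant end of the path at B3LYP-D3(BJ)/def2-SVP in the gas phase came out 30.2 kcal/mol too low. On the position of the saddle: the blind forecast that the transition state would be late does not hold: judged by how far the bond changes have come, the transition state is central. On the shape of the path: the forecast that the path would run in two stages does not hold: the path has a single stage. On the sequence of the two bonds: the forecast that N6-C2 would change before N6-N3 along the path has the numbers leaning against it: they put N6-N3 ahead, though not by enough on every measure for a firm call.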